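On seeing `C=[N:9][C:1](=C)C.O[C:4]#[N:8]>>C=[N:9]/[C:4](O)=[N:8]\[C:1](=C)C`, the forecaster thought of a four-center exchange. In the forecaster's view the sigma bond between N9 and C1 would add across the carbon-nitrogen triple bond. Partner A is `[N:8]#[C:4]O`, which bears C4 and N8, and partner B is `C=[N:9][C:1](=C)C`, which bears C1 and N9.

The drawn structures can be read directly. In partner B, C1 carries a methyl group and a methylene end, and N9 is doubly bonded to a second methylene carbon. In partner A, C4 carries the hydroxyl group and is triply bonded to N8. In the product C1 stands on N8, N9 stands on C4, and C4 and N8 are joined by a double bond. Two bonds form and one breaks: N9-C4 and C1-N8 are new, and C1-N9 is lost. The reacting atoms form a ring of four atoms at the transition state. These structures fix which bonds are involved, whereas the cost of the change and the look of the saddle point remain open questions.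

The forecaster reasoned that the hydroxyl on C4 would make that carbon more electrophilic toward the lone pair of N9. It expected this contact to be relatively easy. The forecaster judged the move of C1 from N9 to N8 to be the hard part of the step. It thought a shift of this vinylic carbon through a four-center geometry would be electronically poor. It reasoned that C1 would have no low-lying vacant orbital to bridge the two nitrogens. It expected the lone pairs on N9 and N8 to soften the shift somewhat. From this reasoning the forecaster guessed a figure for the barrier above the complex of the two partners. At the transition state N9-C4 should be largely formed. C1 should stand roughly midway between the two nitrogens, and the forecaster guessed a length for each of its two bonds. The forecaster concluded that the structure would be central along the path.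

The calculation can now be taken item by item. It locates a transition state with a single imaginary frequency of 628i cm-1. Along the path the bonds change in one stage.

The geometry comes next, beginning with the bond to be broken, which starts from a C1-N9 distance of 1.42 Å at the reactant end of the path. The optimised structure has a C1-N9 distance of 1.76 Å at the transition state; the forecast of 1.85 Å for C1-N9 came out 0.09 Å too long, which counts as a hit. On the N8 side the saddle point shows a C1-N8 distance of 1.96 Å; the forecast of 2.05 Å for C1-N8 came out 0.09 Å too long, which counts as a hit. The same pair of atoms ends the path with a C1-N8 distance of 1.40 Å at the product end of the path. C1-N8 at the transition state, 1.96 Å, is longer than C1-N9, 1.76 Å. For the new bond to C4 the structure has an N9-C4 distance of 1.44 Å at the transition state, and for comparison there is an N9-C4 distance of 1.41 Å at the product end of the path.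

The next question is how far each bond has come. The bond orders are of Wiberg's kind, in the IAO basis and the charges are IAO charges, at B3LYP-D3(BJ)/def2-SVP. The saddle point carries N9-C4 with a bond order of 0.94 at the transition state and C1-N8 with a bond order of 0.45. Beside these stand C1-N9 with a bond order of 0.58 and C4-N8 with a bond order of 1.90. Put as progress, N9-C4 stands at 90% of its change in bond order, C1-N8 stands at 41% of its change in bond order, and C1-N9 stands at 44% of its change in bond order. On average the three forming and breaking bonds stand at 59% of their change in bond order, with a synchronicity of 0.73 at the transition state. The blind forecast that the transition state would be central holds: this is a central transition state.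

The relative standing of the bonds can be stated directly. At the transition state, N9-C4 is further along than C1-N9, and C1-N9 and C1-N8 are about equally far along at the transition state. Along the path C1-N8 lags behind N9-C4, and along the path C1-N9 lags behind N9-C4. In the motion across the saddle point, C1-N9 makes up 52% of the stretching of the three forming and breaking bonds in the imaginary mode, C1-N8 makes up 46% of the stretching of the three forming and breaking bonds in the imaginary mode, and N9-C4 makes up 2% of the stretching of the three forming and breaking bonds in the imaginary mode. The two atoms of the departing bond start with 0.12 e on C1 at the reactant end of the path and -0.19 e on N9. The same two atoms then carry 0.19 e on C1 at the transition state and -0.11 e on N9.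

The frontier orbitals offer a further view of the two partners. Partner B brings the HOMO of partner B at -6.4 eV at B3LYP-D3(BJ)/def2-SVP, and partner A brings the LUMO of partner A at -0.2 eV at B3LYP-D3(BJ)/def2-SVP. The gap from the HOMO of partner A to the LUMO of partner B at B3LYP-D3(BJ)/def2-SVP, 7.6 eV, is larger than the gap from the HOMO of partner B to the LUMO of partner A at B3LYP-D3(BJ)/def2-SVP, 6.1 eV.

The remaining questions concern energy. Energies are given in electronic energy at M06-2X/def2-TZVP//B3LYP-D3(BJ)/def2-SVP in the gas phase, unless something else is named, and a barrier is counted from the complex of the two partners. The cost of deforming the partners is the place to begin: the electronic distortion energy of partner A at B3LYP-D3(BJ)/def2-SVP in the gas phase, 27.3 kcal/mol, is smaller than that of partner B, 56.3 kcal/mol. Set against these distortions stands an electronic interaction energy of -29.6 kcal/mol between the two distorted partners at the transition state at B3LYP-D3(BJ)/def2-SVP in the gas phase. The balance of the whole step is a reaction energy in electronic energy between the minima at the two ends of the path at M06-2X/def2-TZVP//B3LYP-D3(BJ)/def2-SVP in the gas phase that comes to -6.2 kcal/mol. One figure for the climb is a 54.1 kcal/mol barrier in electronic energy above the separated molecules at B3LYP-D3(BJ)/def2-SVP in the gas phase. The final figure is a 77.6 kcal/mol barrier in electronic energy above the complex of the two partners at M06-2X/def2-TZVP//B3LYP-D3(BJ)/def2-SVP in the gas phase. The blind forecast of 38.0 kcal/mol for the barrier in electronic energy above the complex of the two partners at M06-2X/def2-TZVP//B3LYP-D3(BJ)/def2-SVP in the gas phase came out 39.6 kcal/mol too low.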